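What barrier, what lengths for the two new bonds and what position of the transition state belong to the step `COC(=O)[c:3]1[cH:7][cH:5]o[cH:1]1.c1coc([CH:4]=[O:2])n1>>COC(=O)[C:3]1=[CH:7][C@@H:5]2O[C@H:1]1[C@H:4](c1ncco1)[O:2]2`?

The forecaster judged both molecules unpromising at first sight. The step drawn here, read from left to right, is a hetero-Diels-Alder reaction of a diene with a heterodienophile. Partner A is `COC(=O)[c:3]1[cH:7][cH:5]o[cH:1]1`, which bears C1, C3, C5 and C7, and partner B is `[O:2]=[CH:4]c1ncco1`, which bears O2 and C4.

In partner A, C1 and C5 are the two ring carbons bonded to the ring oxygen, C3 carries the ester group and C7 lies between C3 and C5. In partner B, C4 is the aldehyde carbon and O2 its oxygen, and C4 also carries a second five-membered ring. Two bonds form, C1-C4 and C5-O2. C3-C7 rises to a double bond, C1-C3 and C7-C5 drop to single bonds, and C4-O2 drops to a single bond. The new six-membered ring holds C1, C3, C7, C5, O2 and C4, and the old ring oxygen ends up as a one-atom bridge between C1 and C5. The ester group stays on C3 and the second ring stays on C4 in the product. The path in question is the endo one.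

The forecaster reasoned that partner A would have to give up the special stabilization of its ring. It thought that the ester group on C3 would pull electron density out of that ring. The forecaster argued that the ring on C4 would weaken the aldehyde as a two-electron partner. The forecaster concluded that neither partner would be a strong donor and that the climb would be a hard one.

The forecaster assumed that C4 would be the electrophilic end of the carbonyl group and, mistakenly, that C1 would be the nucleophilic end of the diene, whereas the ester group on C3 leaves C5 the more nucleophilic end. It inferred that C1-C4 should be the shorter contact at the transition state and that C5-O2 should be the longer one. The forecaster pictured an energy balance that would stay roughly even, with the stabilization of the ring lost and two strong bonds gained. It concluded that the transition state should stand about midway along the path.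

The calculation now takes these points in turn, beginning with the energy. Energies are given in electronic energy at PBE0-D3(BJ)/def2-TZVP//B3LYP-D3(BJ)/def2-SVP in the gas phase and a barrier is counted from the separated molecules, unless something else is named. For the height of the climb, level after level on the same structures (the saddle point and the minima on both sides, from B3LYP-D3(BJ)/def2-SVP), the barrier in electronic energy above the separated molecules in the gas phase reads 21.7 kcal/mol at B3LYP-D3(BJ)/def2-SVP, 22.3 kcal/mol at M06-2X/6-311+G(d,p), 24.1 kcal/mol at M06-2X/def2-TZVP, 22.6 kcal/mol at ωB97X-D/def2-SVP and 21.0 kcal/mol at PBE0-D3(BJ)/def2-TZVP. The blind forecast of 27.0 kcal/mol for the barrier in electronic energy above the separated molecules at PBE0-D3(BJ)/def2-TZVP//B3LYP-D3(BJ)/def2-SVP in the gas phase turned out 6.0 kcal/mol too high.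

The step itself carries a 1.1 kcal/mol reaction energy between the separate, relaxed molecules of the two sides, in electronic energy at PBE0-D3(BJ)/def2-TZVP//B3LYP-D3(BJ)/def2-SVP in the gas phase. The barrier, counted from the separated molecules, moves by 1.0 kcal/mol on the way from the gas phase into the SMD (solvation model based on density) continuum model of acetonitrile, at B3LYP-D3(BJ)/def2-SVP, in electronic energy: the two values count as about the same.

The climb can also be viewed partner by partner. Partner A has to pay 30.2 kcal/mol of electronic energy to distort partner A into its transition-state shape at B3LYP-D3(BJ)/def2-SVP in the gas phase, and partner B has to pay 20.0 kcal/mol of electronic energy to distort partner B into its transition-state shape at B3LYP-D3(BJ)/def2-SVP in the gas phase. The two partners then meet with an electronic interaction energy of -28.4 kcal/mol between the two distorted partners at the transition state at B3LYP-D3(BJ)/def2-SVP in the gas phase. The orbitals of the separate molecules place the HOMO of partner A at -6.8 eV at B3LYP-D3(BJ)/def2-SVP and the LUMO of partner B at -2.3 eV at B3LYP-D3(BJ)/def2-SVP. The opposite pairing involves the HOMO of partner B at -7.5 eV at B3LYP-D3(BJ)/def2-SVP and the LUMO of partner A at -0.9 eV at B3LYP-D3(BJ)/def2-SVP. The gap from the HOMO of partner B to the LUMO of partner A at B3LYP-D3(BJ)/def2-SVP, 6.6 eV, is larger than the gap from the HOMO of partner A to the LUMO of partner B at B3LYP-D3(BJ)/def2-SVP, 4.4 eV.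

The path has a single stage. The geometry of its saddle point comes next, contact by contact. The optimised structure has a C1-C4 distance of 1.92 Å at the transition state. The forecast of 2.10 Å for C1-C4 turned out 0.18 Å too long. On the carbon-oxygen side the same structure has a C5-O2 distance of 1.92 Å. The forecast of 2.30 Å for C5-O2 turned out 0.38 Å too long. The finished bonds come to a C1-C4 distance of 1.58 Å at the product end of the path and a C5-O2 distance of 1.45 Å.

By bond order is meant the Wiberg bond order in the IAO basis, by charge the IAO charge, at B3LYP-D3(BJ)/def2-SVP. Between the partners, partner A has given up 0.29 e of charge at the transition state, and partner B has taken up 0.29 e of charge at the transition state. The ring terminus shows 0.03 e on C5 at the reactant end of the path and 0.19 e on C5 at the transition state. The carbonyl oxygen shows -0.36 e on O2 at the reactant end of the path and -0.44 e on O2 at the transition state.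

The new contacts at the saddle point show a C1-C4 bond order of 0.56 and a C5-O2 bond order of 0.42. In the ring of partner A the computed structure has a C3-C7 bond order of 1.56, a C1-C3 bond order of 1.16 and a C7-C5 bond order of 1.22. The old carbonyl link shows a C4-O2 bond order of 1.32. C1-C4 has made 60% of its change in bond order, and C5-O2 has made 46% of its change in bond order. On average the two forming bonds stand at 53% of their change in bond order. For the place of the saddle point along the path, the blind forecast that the transition state would be central holds: the saddle point is central.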